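How high is the barrier for `C/C=[C:2](\[N:5]=[C:1]=N)[CH3:9]>>[H]/N=[C:1](\[N:5]=[C:2]=CC)[CH3:9]`, and what does its transition state look like?

The forecaster thought of a methyl group shifting across N5, from C2 over to C1. Let us check that against the drawing, atom by atom. In the reactant, C2 belongs to a carbon-carbon double bond and carries both the methyl carbon C9 and N5. N5 is joined to C1, the central carbon of a nitrogen-carbon-nitrogen cumulene, whose far end is a nitrogen bearing one hydrogen. In the product, C9 sits on C1, which now carries that same nitrogen by a double bond and N5 by a single bond. C2 has become the central carbon of a new cumulene, with double bonds to N5 and to its neighbouring carbon. So C9-C1 forms and C9-C2 breaks, while N5-C2 rises to a double bond and C1-N5 drops to a single bond.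

What might such a move cost? The forecaster pictured the methyl group bridging C2 and C1 over N5. It reasoned that this migration had no favourable orbital pathway in the suprafacial sense. It expected a high barrier for that reason. The nitrogen lone pair and the cumulated double bonds should soften this somewhat. The forecaster argued that the bridging methyl could interact with the nitrogen. C1 was thought to be an electrophilic site that would welcome the incoming carbon. The forecaster guessed one figure for the barrier from these thoughts.

The geometry came next in its reasoning. The forecaster reasoned that bridging would force both partial bonds to be long and nearly equal. It expected the forming C9-C1 contact to be slightly shorter than the breaking C9-C2 contact. It expected a central transition state.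

Now let us turn to the calculation, and take each question in its turn. To begin with the conventions, the level is B3LYP-D3(BJ)/def2-SVP in the gas phase and the energies are given in electronic energy, unless something else is named; a barrier is counted from the minimum at the reactant end of the path. Two further treatments on the same geometries give a barrier of 96.4 kcal/mol in electronic energy above the minimum at the reactant end of the path at M06-2X/def2-TZVP//B3LYP-D3(BJ)/def2-SVP in the gas phase and a barrier of 95.1 kcal/mol in electronic energy above the minimum at the reactant end of the path at ωB97M-V/def2-TZVP//B3LYP-D3(BJ)/def2-SVP in the gas phase. The figure to judge is a barrier of 99.2 kcal/mol in electronic energy above the minimum at the reactant end of the path at B3LYP-D3(BJ)/def2-SVP in the gas phase, and the blind forecast of 50.0 kcal/mol for the barrier in electronic energy above the minimum at the reactant end of the path at B3LYP-D3(BJ)/def2-SVP in the gas phase was 49.2 kcal/mol too low. Between the two ends of the step stands a reaction energy in electronic energy between the minima at the two ends of the path at B3LYP-D3(BJ)/def2-SVP in the gas phase that comes to 15.0 kcal/mol.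

Next, the saddle point itself, where the reacting atoms form a ring of four atoms. It has a single imaginary frequency of 957i cm-1. Look at the motion in that mode, shared between the two bonds. Of the stretching of the two forming and breaking bonds in the imaginary mode, C9-C1 makes up 56%, and of the stretching of the two forming and breaking bonds in the imaginary mode, C9-C2 makes up 44%.

Now the lengths, one bond at a time. Start with the bond that forms. The path ends with a C9-C1 distance of 1.50 Å at the product end of the path, and the saddle point shows a C9-C1 distance of 1.86 Å at the transition state. The forecast of 2.05 Å for C9-C1 was 0.19 Å too long. Now take the bond that breaks. The path opens with a C9-C2 distance of 1.51 Å at the reactant end of the path, and the saddle point shows a C9-C2 distance of 1.89 Å at the transition state. On this bond, the forecast of 2.12 Å for C9-C2 was 0.23 Å too long.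

Lengths are one measure, and electrons give another. The bond orders are of Wiberg's kind, in the IAO basis and the charges are IAO charges. The saddle point has a bond order of 0.53 for C9-C1 at the transition state and a bond order of 0.47 for C9-C2. The two bonds of the nitrogen bridge come with a bond order of 1.34 for N5-C2 and a bond order of 1.29 for C1-N5. The methyl carbon carries -0.40 e on C9 at the reactant end of the path, then -0.51 e on C9 at the transition state. For C2 the pair is 0.10 e on C2 at the reactant end of the path, then 0.26 e on C2 at the transition state.

How does the change run along the path? Along the path the bonds change in one stage, and along the path C9-C2 and C9-C1 change together. C9-C1 has made 52% of its change in bond order at the transition state, and C9-C2 has made 54% of its change in bond order. The two forming and breaking bonds have made 53% of their change in bond order on average. For the pair, the calculation reports a synchronicity of 0.98 at the transition state. As for the place of the saddle point on the path, the blind forecast that the transition state would be central holds: the saddle point is central.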